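In `CN/C(C)=C(/O)C#N` a hydroxyl group and a cyano group sit on one end of a carbon-carbon double bond, and a methyl group and a methylamino group sit on the other. The step as drawn is `C/[C:6](=[C:1](\O)[C:4]#N)[NH:9]C>>C[NH:9][C:4]#N.C[C:6]#[C:1]O`. The steps of one class all share one pattern of changing bonds between the same elements; in this step a carbon-nitrogen bond forms, a carbon-carbon bond breaks, a carbon-nitrogen bond breaks and a carbon-carbon double bond becomes a triple bond; the members are steps that start from one molecule, taken from a public data set and computed anew. The class takes in which changing bonds share an atom and leaves out all else in a structure; in size the members go up to 10 non-hydrogen atoms. The reactant is an enol and an enamine at once, with eight non-hydrogen atoms and no ring. Its double bond is C1-C6. C1 carries the hydroxyl group and C4, the carbon of the cyano group. C6 carries the methyl group and N9, the amine nitrogen, which also bears a methyl group and one hydrogen. As drawn, N9 and C4 stand on the same side of the double bond. In this one step N9-C6 breaks, C1-C4 breaks and N9-C4 forms, so the cyano group passes from carbon to nitrogen. At the saddle point the reacting atoms N9, C4, C1 and C6 form a ring of four atoms. One molecule splits into two: in `C[NH:9][C:4]#N` the new N9-C4 bond puts the cyano group on N9, and in `C[C:6]#[C:1]O` C1-C6 is a triple bond, with C1 now bearing the hydroxyl group alone and C6 the methyl group alone. Electronic energies in the gas phase, barriers from the minimum at the reactant end of the path; both levels on geometries from B3LYP-D3(BJ)/def2-SVP. Between B3LYP-D3(BJ)/def2-SVP and ωB97M-V/def2-TZVP this step's barrier moves by +6.3 kcal/mol: from 82.3 kcal/mol to 88.6 kcal/mol. The class's own record, 56 steps computed alike: a median move of +0.5 kcal/mol, eight of ten from -3.4 kcal/mol to +5.5 kcal/mol: this step lies over the upper end of that span. In the median the class hardly moves, by +0.5 kcal/mol: what matters is the allowance; what carries over to a next step computed alike is the barrier at B3LYP-D3(BJ)/def2-SVP plus the class's median, with an allowance of 5.0 kcal/mol, as an estimate of the barrier at ωB97M-V/def2-TZVP: eight of ten or more of the counted steps lay inside. This step's own barriers, 82.3 kcal/mol at B3LYP-D3(BJ)/def2-SVP and 88.6 kcal/mol at ωB97M-V/def2-TZVP, differ by 6.3 kcal/mol; the class's median added gives a sum of 82.8 kcal/mol, 5.8 kcal/mol away: outside the allowance. The 56 steps counted include this step.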